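The ketene `C[CH:6]=[C:7]=O` carries a methyl group on C6, and C7 beside it bears only its oxygen. The aldehyde `CC(C)(C)[CH:5]=[O:3]` carries a tert-butyl group and a hydrogen on C5, which is doubly bonded to O3. Each of the two carbons that must meet thus brings one alkyl group to the encounter. C6-C5 forms and C7-O3 forms. C6-C7 drops to a single bond and C5-O3 drops to a single bond. The drawn product is a four-membered lactone.

Two paths share these starting molecules and this list of bonds, and they go by the names of their products: the trans lactone path ends in `C[C@H:6]1[C:7](=O)[O:3][C@@H:5]1C(C)(C)C` and the cis lactone path in `C[C@H:6]1[C:7](=O)[O:3][C@H:5]1C(C)(C)C`. As drawn, the two products differ in the configuration at C5, and the words trans and cis relate the methyl group on C6 to the tert-butyl group on C5.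

The forecaster pictured an early approach in which these two groups would still stand apart. It reasoned that the orientation leading to the cis lactone would keep the methyl group away from the twisting motion that brings C6 onto C5. The forecaster assumed that the tert-butyl group would turn away from the approaching ketene on that path. It thought that this orientation would give better overlap between C6 and C5 and less torsion as the ring closes. The forecaster argued that the opposed groups of the trans lactone would offer little relief at so early a stage. The forecaster expected that the cis lactone path would have the lower barrier. The forecaster judged that the tert-butyl group should raise that barrier somewhat and that the gap would stay modest.

The discussion now turns to energies: the level is ωB97M-V/def2-TZVP//B3LYP-D3(BJ)/def2-SVP in the gas phase and the energies are given in electronic energy, unless something else is named; a barrier is counted from the separated molecules. Regarding the order of the two barriers, the blind forecast that the cis lactone path would have the lower barrier does not hold: the barrier in electronic energy above the separated molecules at ωB97M-V/def2-TZVP//B3LYP-D3(BJ)/def2-SVP in the gas phase on the cis lactone path, 24.3 kcal/mol, is higher than that on the trans lactone path, 22.3 kcal/mol. The blind forecast of 1.5 kcal/mol for the gap by which the cis lactone path would lie below the other, both barriers taken in electronic energy above the separated molecules at ωB97M-V/def2-TZVP//B3LYP-D3(BJ)/def2-SVP in the gas phase, came out 3.5 kcal/mol too large. In the calculation, the barrier in electronic energy above the separated molecules at ωB97M-V/def2-TZVP//B3LYP-D3(BJ)/def2-SVP in the gas phase of the trans lactone path lies 2.0 kcal/mol below that of the cis lactone path, and the trans lactone path is favoured over the cis lactone path, of the paths computed. Taken at the level of the optimised structures, the barrier in electronic energy above the separated molecules at B3LYP-D3(BJ)/def2-SVP in the gas phase on the trans lactone path, 18.3 kcal/mol, is lower than that on the cis lactone path, 21.2 kcal/mol. Turning from the barriers to the overall change, the reaction energy in electronic energy between the separate, relaxed molecules of the two sides at ωB97M-V/def2-TZVP//B3LYP-D3(BJ)/def2-SVP in the gas phase on the cis lactone path, -31.3 kcal/mol, is higher than that on the trans lactone path, -35.0 kcal/mol.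

With both barriers in view, the next question is what separates the two transition states. The transition states come next, and the bond orders are of Wiberg's kind, in the IAO basis, at B3LYP-D3(BJ)/def2-SVP. For the new carbon-carbon bond, the share of its change in bond order that C6-C5 has made at the transition state of the cis lactone path, 31%, and that at the transition state of the trans lactone path, 31%, are about the same. For the new carbon-oxygen bond, the share of its change in bond order that C7-O3 has made at the transition state of the trans lactone path, 50%, is larger than that at the transition state of the cis lactone path, 38%. Looking at each transition state as a whole, the two forming bonds have made 40% of their change in bond order on average at the transition state of the trans lactone path, and the transition state of the trans lactone path is central. For the other member of the pair, the two forming bonds have made 35% of their change in bond order on average at the transition state of the cis lactone path, and the transition state of the cis lactone path is early. The balance between the forming bonds is a separate question: the synchronicity at the transition state of the trans lactone path, 0.76, is smaller than that at the transition state of the cis lactone path, 0.90. Does the barrier go along with the progress of C7-O3 at the transition state?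

In this pair the lower barrier in electronic energy above the separated molecules at ωB97M-V/def2-TZVP//B3LYP-D3(BJ)/def2-SVP in the gas phase goes with the larger share of its change in bond order that C7-O3 has made at the transition state.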